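Start with what you can read off the drawing, and here it is: `[H]/[N:4]=[C:1](\C)C/[CH:5]=[N:6]/[CH3:8]>>C[C:1]1([NH2:4])C[CH:5]1[N:6]=[CH2:8]`. On the left you have one open chain with two imine groups in it. C1 carries a methyl group and is double-bonded to N4, and N4 carries one hydrogen. A single methylene carbon links C1 to C5. C5 carries one hydrogen and is double-bonded to N6. N6 in turn carries the methyl carbon C8, and H8 is one of the three hydrogens on C8.

Now read the right side. C1 and C5 are joined directly, so together with the methylene carbon they make a three-membered carbon ring. C1 keeps its methyl group and carries N4 as an amino group, which now holds the former H8. C5 carries N6, and C8 stands as a methylene end, double-bonded to N6.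

Lay the two sides next to each other and you can list the changes. You count two bonds forming and one breaking: C1-C5 forms, N4-H8 forms, and C8-H8 breaks. C1-N4 drops to a single bond, C5-N6 drops to a single bond, and C8-N6 rises to a double bond. The reacting atoms H8, N4, C1, C5, N6 and C8 form a ring of six atoms at the transition state. The path has a single stage.

Now let us walk along that path. The level is B3LYP-D3(BJ)/def2-SVP in the gas phase and the energies are given in electronic energy, unless something else is named; a barrier is counted from the minimum at the reactant end of the path. Bond orders are Wiberg bond orders in the IAO basis and charges are IAO charges.

Take H8 and the atoms C1 and C5, and keep your eye on them: at 25% of the stretch of the path in which the bonds change the electronic energy at B3LYP-D3(BJ)/def2-SVP in the gas phase is 42.2 kcal/mol above the minimum at the reactant end of the path, with C1-C5 at 2.16 Å (bond order 0.11), N4-H8 at 1.61 Å (0.17), C8-H8 at 1.19 Å (0.73).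

Where does the transition state lie? The transition state comes at 35% of the stretch of the path in which the bonds change.

And how do the bond changes place it? Judged by how far the bond changes have come, the transition state is central.

What do C1-C5, N4-H8 and C8-H8 look like at that point? In the calculation, at 35% of the stretch of the path in which the bonds change the electronic energy at B3LYP-D3(BJ)/def2-SVP in the gas phase is 52.3 kcal/mol above the minimum at the reactant end of the path, with C1-C5 at 2.14 Å (bond order 0.23), N4-H8 at 1.28 Å (0.50), C8-H8 at 1.48 Å (0.38).

How high is that transition state, then? The calculation gives a barrier in electronic energy above the minimum at the reactant end of the path at B3LYP-D3(BJ)/def2-SVP in the gas phase that comes to 52.3 kcal/mol. Beside it stands a barrier in electronic energy above the minimum at the reactant end of the path at ωB97M-V/def2-TZVP//B3LYP-D3(BJ)/def2-SVP in the gas phase that comes to 59.4 kcal/mol.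

Go on along the path and return to H8, C1 and C5: at 76% of the stretch of the path in which the bonds change the electronic energy at B3LYP-D3(BJ)/def2-SVP in the gas phase is 39.7 kcal/mol above the minimum at the reactant end of the path, with C1-C5 at 1.96 Å (bond order 0.54), N4-H8 at 1.02 Å (0.87), C8-H8 at 2.27 Å (0.02).

The point at 76% of that stretch is not the path's end: its energy stands 27.3 kcal/mol above the minimum at the product end of the path. For this step you have a reaction energy in electronic energy between the minima at the two ends of the path at B3LYP-D3(BJ)/def2-SVP in the gas phase that comes to 12.4 kcal/mol.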